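`CC[C:3]1=[CH:2][CH:4]=[CH:1]C1.O=C[C:6](F)=[CH2:8]`

I read the structures first. The diene is a cyclopentadiene, and its terminus C3 carries the group that varies. That group is ethyl in `CC[C:3]1=[CH:2][CH:4]=[CH:1]C1`, methyl in `C[C:3]1=[CH:2][CH:4]=[CH:1]C1`, methoxy in `CO[C:3]1=[CH:2][CH:4]=[CH:1]C1` and chloro in `Cl[C:3]1=[CH:2][CH:4]=[CH:1]C1`. The other diene terminus, C1, bears hydrogen. The dienophile is always `[CH2:8]=[C:6](F)C=O`. Its C6 carries the fluorine and the aldehyde group, and its C8 is a methylene end. So the varied group sits directly on a reacting atom.

Now I commit to the bonds. C3-C6 forms. C1-C8 forms. The reacting atoms make a ring of six atoms at the transition state. C3-C2 drops to a single bond. C4-C1 drops to a single bond. C6-C8 drops to a single bond. C2-C4 rises to a double bond. Both ends of C3-C6 carry groups other than hydrogen, while both ends of C1-C8 carry hydrogen.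

I sort the members. Ethyl and methyl attach to C3 through carbon. Methoxy attaches through oxygen. Chloro puts a chlorine straight on C3.

What would one expect from this? The forecaster reasoned that the dienophile was poor in electrons. One would then expect a barrier that falls as the diene gets richer in electrons at C3. The forecaster judged that the methoxy group would be the strongest donor through its oxygen lone pair and would give the lowest barrier. It thought that the methyl group would come second as a weaker donor. The forecaster expected that the ethyl group would donate about as well and would stand slightly above methyl, with its extra size set against the groups on C6. The forecaster reasoned that chlorine would withdraw electrons inductively and would give the highest barrier of the four.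

I need numbers now. One convention first: energies are given in electronic energy at ωB97M-V/def2-TZVP//B3LYP-D3(BJ)/def2-SVP in the gas phase, unless something else is named, and a barrier is counted from the separated molecules.

The blind forecast that the barriers would rise in the order the methoxy member, the methyl member, the ethyl member and the chloro member holds as far as the calculation tells them apart: in rising order of the barrier in electronic energy above the separated molecules at ωB97M-V/def2-TZVP//B3LYP-D3(BJ)/def2-SVP in the gas phase: the methoxy member, 11.0 kcal/mol, and the methyl member, 11.0 kcal/mol, and the ethyl member, 11.1 kcal/mol, about the same; the chloro member, 13.0 kcal/mol.

The four barriers span a range of 2.0 kcal/mol between the lowest and the highest value of the barrier in electronic energy above the separated molecules at ωB97M-V/def2-TZVP//B3LYP-D3(BJ)/def2-SVP in the gas phase in the series. Beside that stands a range of 2.1 kcal/mol between the lowest and the highest value of the barrier in electronic energy above the separated molecules at B3LYP-D3(BJ)/def2-SVP in the gas phase in the series.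

Next quantity: the reaction energy. In rising order of the reaction energy in electronic energy between the separate, relaxed molecules of the two sides at ωB97M-V/def2-TZVP//B3LYP-D3(BJ)/def2-SVP in the gas phase: the chloro member, -32.8 kcal/mol, and the methyl member, -32.4 kcal/mol, and the ethyl member, -32.0 kcal/mol, about the same; the methoxy member, -29.6 kcal/mol.

Now I look inside the transition states. One more convention: the bond orders are of Wiberg's kind, in the IAO basis and the charges are IAO charges, at B3LYP-D3(BJ)/def2-SVP. The transition state is early in all four members. I take two members for the progress of the bonds. On average the two forming bonds stand at 32% of their change in bond order at the transition state of the methoxy member, and on average the two forming bonds stand at 34% of their change in bond order at the transition state of the chloro member.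

How evenly do the two new bonds change? In rising order of the synchronicity at the transition state: the methoxy member, 0.41; the methyl member, 0.48, and the ethyl member, 0.49, and the chloro member, 0.52, about the same.

Which of the two has come further? At the transition state of the methoxy member, C3-C6 is less advanced than C1-C8, and C1-C8 is further along than C3-C6 at the transition state of the chloro member.

Charges next. I start at the atom that carries the varied group. In rising order of the charge on C3 at the transition state: the chloro member, -0.01 e; the ethyl member, 0.05 e, and the methyl member, 0.06 e, about the same; the methoxy member, 0.24 e. Across the forming bond lies the carbon with the fluorine. In rising order of the charge on C6 at the transition state: the methoxy member, 0.17 e; the chloro member, 0.20 e, and the ethyl member, 0.20 e, and the methyl member, 0.20 e, about the same.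

One thing remains, the geometry at the other new bond. For the two members that attach through carbon, I find C1-C8 measuring 1.99 Å at the transition state of the ethyl member and C1-C8 measuring 1.99 Å at the transition state of the methyl member. Then come C1-C8 measuring 2.00 Å at the transition state of the methoxy member and C1-C8 measuring 2.00 Å at the transition state of the chloro member.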